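`COC(=O)C[N+:6]([B-:8](F)(F)[CH2:3][CH:5]=[CH2:9])=[CH2:2]>>COC(=O)C[N:6]([B:8](F)F)[CH2:2][CH2:9][CH:5]=[CH2:3]`

`COC(OC)[N+:6]([B-:8](F)(F)[CH2:3][CH:5]=[CH2:9])=[CH2:2]>>COC(OC)[N:6]([B:8](F)F)[CH2:2][CH2:9][CH:5]=[CH2:3]`

The two reactions drawn here belong to one class: read from left to right, each is a transfer of the allyl group from boron to the imine carbon within the adduct of an allylborane with an imine, over a ring of six, giving an aminoborane.

One group gets swapped, the one on N6: the (methoxycarbonyl)methyl member has a methylene carrying a methyl ester there, the dimethoxymethyl member has one carbon carrying a hydrogen and two methoxy groups. Everything else in the two drawings is identical. Each reactant has N6 doubly bonded to the methylene carbon C2 and singly bonded to B8, with a formal plus on N6 and a formal minus on B8. B8 also carries two fluorines and the allyl chain: C3 on boron, then C5, then the terminal alkene carbon C9. In both members C9-C2 forms and C3-B8 breaks. In the same step C9-C5 drops to a single bond, C5-C3 rises to a double bond, and N6-C2 drops to a single bond. Note for later: N6 is an end of neither the bond that forms nor the bond that breaks, but it is directly bonded to C2, where the new bond forms, and to B8, where the other one breaks. The atoms of the swapped group take part in no drawn bond change. The products are neutral aminoboranes: N6 holds the swapped group, the difluoroboron unit and a four-carbon chain running C2, C9, C5, C3, with the alkene now at its far end.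

All barriers here come from one level, B3LYP-D3(BJ)/def2-SVP, in the gas phase; no structure is optimised anew for the other kind of energy: geometries and harmonic frequencies are those of B3LYP-D3(BJ)/def2-SVP; both members' barriers are counted from the reactant at its lowest located minimum; a gap is called only where it is larger than 1.0 kcal/mol; 298.15 K and 1 atm, ideal gas, are the conditions of the free energies. Each member's transition state is a boat; the chair paths are not compared here.

For the (methoxycarbonyl)methyl member the barrier in electronic energy is 10.6 kcal/mol, for the dimethoxymethyl member it is 9.8 kcal/mol: the two lie 0.8 kcal/mol apart, too close to call.

In free energy one finds a barrier of 12.5 kcal/mol for the (methoxycarbonyl)methyl member and of 11.2 kcal/mol for the dimethoxymethyl member: the two lie 1.3 kcal/mol apart, and the dimethoxymethyl member has the lower barrier.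

Going from electronic energy to free energy, the barrier of the (methoxycarbonyl)methyl member moves by +1.9 kcal/mol, that of the dimethoxymethyl member by +1.4 kcal/mol: the gap (the dimethoxymethyl member's barrier less the (methoxycarbonyl)methyl member's) goes from -0.8 kcal/mol to -1.3 kcal/mol and so moves by 0.5 kcal/mol.

For the 182 pairs counted in this class, which 134 reactions make up, a gap moves by 0.3 kcal/mol in the median where a barrier moves by 1.6 kcal/mol (sizes alone), and by 0.6 kcal/mol or less in eight pairs of ten; taken over the 117 pairs whose gap is called in electronic energy: the same order in free energy in 106, the other order in none, too close to call in 11; the class's count takes in this pair too.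

With a further pair of the class in view, take the gap in electronic energy as the estimate of the gap in free energy, usually to within 0.6 kcal/mol; the barriers themselves move at least twice as far: 1.6 kcal/mol in the median against 0.3 kcal/mol; how true the harmonic treatment is lies outside these numbers.

Here the gap moves by 0.5 kcal/mol, which is within the allowance of 0.6 kcal/mol; in electronic energy the two are too close to call; in free energy the dimethoxymethyl member has the lower barrier.

How often such an estimate holds was counted on some computed cases of the class; for further cases it may hold less often.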